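The question is which bonds change between the named atoms when ethanol meets this imine, and what barrier the step has. Ethanol, `C[CH2:3][OH:1]`, carries a methyl group on C3; C3 also bears O1 and H3, and O1 bears H1. The imine `[CH2:7]=[N:5]c1ccccc1F` has a methylene end, C7, double-bonded to N5, and N5 bears a benzene ring with a fluorine on the ring carbon next to the one attached to N5. The reaction as drawn is `C[CH2:3][OH:1].Fc1ccccc1[N:5]=[CH2:7]>>C[CH:3]=[O:1].Fc1ccccc1[NH:5][CH3:7]`. As drawn, from left to right, this step is an uncatalysed transfer of two hydrogens from an alcohol to an imine. On the alcohol side, O1-H1 breaks and H3-C3 breaks. H1 passes from O1 to N5, where H1-N5 forms. H3 passes from C3 to C7, where H3-C7 forms. C3-O1 rises to a double bond. C7-N5 drops to a single bond. The products are acetaldehyde, `C[CH:3]=[O:1]`, in which C3 bears the methyl group and one hydrogen, and the amine `[CH3:7][NH:5]c1ccccc1F`, in which N5 bears the fluorinated ring, the former H1 and C7, and C7 is now a methyl group.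
A solvent model enters by single points alone, on the geometries optimised in the gas phase; one level serves throughout, B3LYP-D3(BJ)/def2-SVP, and the energies are electronic; a barrier is counted from the separated molecules. This step's barrier stands at 15.6 kcal/mol in the gas phase and at 16.7 kcal/mol in a conductor-like polarizable continuum model of toluene; the shift with the change of medium is +1.1 kcal/mol. Looking at all 167 counted steps of this class, the median shift of the barrier is +0.8 kcal/mol; eight of ten lie between +0.4 kcal/mol and +1.1 kcal/mol; this step, itself counted, lies at the upper edge of that span. If a further step of this class is in question, its barrier in the gas phase plus 0.8 kcal/mol stands for the one in the conductor-like model of toluene; the margin on that is 0.4 kcal/mol (so far does the span reach from its median); such a margin leaves the continuum model's own error aside. Worked through for this step, 15.6 kcal/mol plus 0.8 kcal/mol equals 16.4 kcal/mol, and the calculation in the conductor-like model of toluene has 16.7 kcal/mol, and that leaves 0.3 kcal/mol, inside the margin; with nothing added the gap would be 1.1 kcal/mol. On the same geometries the more reliable ωB97M-V/def2-TZVP gives this step a gas-phase barrier of 26.5 kcal/mol.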